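`O=[C:3]1[CH2:4][CH2:6][C@H:8]1F`

Straight off the drawing: the carbonyl group sits on the reacting atom C3, the fluorine sits on C8 next to it in the ring, and C4 and C6 are methylene carbons: `O=[C:3]1[CH2:4][CH2:6][C@H:8]1F>>O=[C:3]=[CH:8]F.[CH2:4]=[CH2:6]`. As drawn, from left to right, this step is a [2+2] cycloreversion of a cyclobutanone to a ketene and an alkene. The reactant `O=[C:3]1[CH2:4][CH2:6][C@H:8]1F` is a four-membered ring, linked C3, C4, C6, C8 and back to C3; C8 also carries one hydrogen and is a stereocentre as drawn. Two ring bonds break, C8-C6 and C4-C3, on opposite sides of the ring. C8-C3 rises to a double bond, and C6-C4 rises to a double bond. Two molecules come out: the ketene `O=[C:3]=[CH:8]F`, with C3 double-bonded to both oxygen and C8 and the stereocentre gone, and the alkene `C=C`. The geometries come from B3LYP-D3(BJ)/def2-SVP; the barriers, electronic energies in the gas phase, count from the reactant at its lowest located minimum. The barrier of this step: 53.4 kcal/mol at B3LYP-D3(BJ)/def2-SVP; 50.9 kcal/mol at B3LYP-D3(BJ)/def2-TZVP; the move, -2.5 kcal/mol. Eight of ten of the 44 steps of its class computed alike show a move between -4.3 kcal/mol and -3.1 kcal/mol, with a median of -3.5 kcal/mol: this step lies over the upper end of that span. For a next step computed alike expect the barrier at B3LYP-D3(BJ)/def2-TZVP within 0.8 kcal/mol of its barrier at B3LYP-D3(BJ)/def2-SVP plus the class's median: eight of ten or more of the counted steps lay inside. Left as it stands, this step's 53.4 kcal/mol at B3LYP-D3(BJ)/def2-SVP lies 2.5 kcal/mol from its barrier at B3LYP-D3(BJ)/def2-TZVP; with the median added the sum reads 49.9 kcal/mol and misses by 1.0 kcal/mol: outside the allowance. The 44 steps counted include this step.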